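`C[N+:4](C)(C)[N-:9][C:3](=[O:1])[c:6]1ccc([N+](=O)[O-])cc1`

The bonds to make and break come first: C6-N9 forms, while C6-C3 and N9-N4 break, in the reaction `C[N+:4](C)(C)[N-:9][C:3](=[O:1])[c:6]1ccc([N+](=O)[O-])cc1>>C[N:4](C)C.O=[N+]([O-])c1cc[c:6]([N:9]=[C:3]=[O:1])cc1`. As drawn, from left to right, this step is a Curtius-type rearrangement of an N-acyl aminimide, the carbon group passing from the acyl carbon to nitrogen as the tertiary amine leaves. The reactant is one neutral molecule, and its two reacting nitrogens stand next to each other with opposite formal charges. N4 bears the plus charge and has four neighbours: three methyl groups and N9. N9 bears the minus charge and has two neighbours: N4 and the acyl carbon C3. C3 has three neighbours: N9, O1 through a double bond, and the ring carbon C6. C6 belongs to a six-membered benzene ring, and a nitro group stands on the ring carbon para to C6. One molecule gives two. Loss of the N9-N4 bond releases N4 with its three methyl groups as neutral trimethylamine, with no formal charge left on N4. The second product is para-nitrophenyl isocyanate. In it the new C6-N9 bond joins the ring directly to nitrogen, and C3 has lost its bond to the ring. C3-N9 rises to a double bond, which leaves C3 with two neighbours, N9 and O1, and a double bond to each. N9 now bears the ring and C3, and no formal charge. Barriers from the reactant at its lowest located minimum, in electronic energy, in the gas phase, on geometries optimised at B3LYP-D3(BJ)/def2-SVP. -3.2 kcal/mol: by so much this step's barrier moves from B3LYP-D3(BJ)/def2-SVP, 37.5 kcal/mol, to B3LYP-D3(BJ)/def2-TZVP, 34.3 kcal/mol. Computed alike, 33 steps of its class show a median move of -2.8 kcal/mol; the middle eight tenths reach from -3.2 kcal/mol to -2.4 kcal/mol: this step lies at the lower edge of that span. On a next step computed alike the B3LYP-D3(BJ)/def2-SVP barrier and the class's median together estimate the barrier that B3LYP-D3(BJ)/def2-TZVP would give, allowance 0.4 kcal/mol: among the steps counted the allowance covered eight of ten or more. With no median added, this step's two barriers, 37.5 kcal/mol and 34.3 kcal/mol, are 3.2 kcal/mol apart; the sum with the median, 34.7 kcal/mol, is 0.4 kcal/mol off, within the allowance. This step belongs to the 33 steps counted.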